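`[CH:3]#[N+:7][O-:6].C=CCOC(=O)[CH:1]=[CH2:4]`

Before any number can be believed, what has to happen to the atoms? Two bonds are made: C3-C1 forms between the carbon end of `[CH:3]#[N+:7][O-:6]` and the ester-bearing alkene carbon of `C=CCOC(=O)[CH:1]=[CH2:4]`, and O6-C4 forms between the oxide oxygen and the terminal methylene carbon. No bond is cut outright. C3-N7 drops to a double bond and C1-C4 drops to a single bond. The whole change is written `[CH:3]#[N+:7][O-:6].C=CCOC(=O)[CH:1]=[CH2:4]>>C=CCOC(=O)[C@H:1]1[CH:3]=[N:7][O:6][CH2:4]1`. The allyl alkene at the other end of the ester stands untouched on both sides of the arrow. In the product `C=CCOC(=O)[C@H:1]1[CH:3]=[N:7][O:6][CH2:4]1` the atoms C1, C3, N7, O6 and C4 make up a ring of five members, and C1 carries the ester group.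

What does the saddle point look like? The reacting atoms form a ring of five atoms there, and the calculation labels the ester carbonyl group s-trans to the reacting C1-C4 double bond. Its geometry, and the geometries of the minima on both sides, were optimised at B3LYP-D3(BJ)/def2-SVP in the gas phase. Every other level named below is a single point on those structures.

How high is the climb, and how does the answer depend on who is asked? A convention has to be fixed beforehand: unless something else is named, an energy here is an electronic energy at B3LYP-D3(BJ)/def2-SVP in the gas phase, and a barrier is counted from the separated molecules. The geometry's own level yields a barrier in electronic energy above the separated molecules at B3LYP-D3(BJ)/def2-SVP in the gas phase that comes to 7.6 kcal/mol. What do the remaining levels say of the same saddle point? The single points return a barrier in electronic energy above the separated molecules at B3LYP-D3(BJ)/def2-TZVP//B3LYP-D3(BJ)/def2-SVP in the gas phase that comes to 10.5 kcal/mol. Next in the list stands a barrier in electronic energy above the separated molecules at PBE0-D3(BJ)/def2-SVP//B3LYP-D3(BJ)/def2-SVP in the gas phase that comes to 7.5 kcal/mol. With the other basis set the same method has a barrier in electronic energy above the separated molecules at PBE0-D3(BJ)/def2-TZVP//B3LYP-D3(BJ)/def2-SVP in the gas phase that comes to 9.8 kcal/mol. Then comes a barrier in electronic energy above the separated molecules at ωB97M-V/def2-TZVP//B3LYP-D3(BJ)/def2-SVP in the gas phase that comes to 12.5 kcal/mol. The remaining entry is a barrier in electronic energy above the separated molecules at ωB97X-D/def2-TZVP//B3LYP-D3(BJ)/def2-SVP in the gas phase that comes to 14.5 kcal/mol.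

What is the energy of the product side? At the starting level the step has a reaction energy of -40.4 kcal/mol in electronic energy between the separate, relaxed molecules of the two sides at B3LYP-D3(BJ)/def2-SVP in the gas phase. The second entry is a reaction energy of -37.0 kcal/mol in electronic energy between the separate, relaxed molecules of the two sides at B3LYP-D3(BJ)/def2-TZVP//B3LYP-D3(BJ)/def2-SVP in the gas phase. For the next method there is a reaction energy of -47.1 kcal/mol in electronic energy between the separate, relaxed molecules of the two sides at PBE0-D3(BJ)/def2-SVP//B3LYP-D3(BJ)/def2-SVP in the gas phase, and then a reaction energy of -45.4 kcal/mol in electronic energy between the separate, relaxed molecules of the two sides at PBE0-D3(BJ)/def2-TZVP//B3LYP-D3(BJ)/def2-SVP in the gas phase. The two others supply a reaction energy of -46.2 kcal/mol in electronic energy between the separate, relaxed molecules of the two sides at ωB97M-V/def2-TZVP//B3LYP-D3(BJ)/def2-SVP in the gas phase and a reaction energy of -42.9 kcal/mol in electronic energy between the separate, relaxed molecules of the two sides at ωB97X-D/def2-TZVP//B3LYP-D3(BJ)/def2-SVP in the gas phase.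

How far does each barrier stand from that of the geometry's own level? In electronic energy in the gas phase, the change from B3LYP-D3(BJ)/def2-SVP to B3LYP-D3(BJ)/def2-TZVP//B3LYP-D3(BJ)/def2-SVP raises the barrier, counted from the separated molecules, by 2.8 kcal/mol. In electronic energy in the gas phase, the change from B3LYP-D3(BJ)/def2-SVP to PBE0-D3(BJ)/def2-SVP//B3LYP-D3(BJ)/def2-SVP moves the barrier, counted from the separated molecules, by 0.1 kcal/mol, which counts as about the same. In electronic energy in the gas phase, the change from B3LYP-D3(BJ)/def2-SVP to PBE0-D3(BJ)/def2-TZVP//B3LYP-D3(BJ)/def2-SVP raises the barrier, counted from the separated molecules, by 2.2 kcal/mol. In electronic energy in the gas phase, the change from B3LYP-D3(BJ)/def2-SVP to ωB97M-V/def2-TZVP//B3LYP-D3(BJ)/def2-SVP raises the barrier, counted from the separated molecules, by 4.8 kcal/mol. In electronic energy in the gas phase, the change from B3LYP-D3(BJ)/def2-SVP to ωB97X-D/def2-TZVP//B3LYP-D3(BJ)/def2-SVP raises the barrier, counted from the separated molecules, by 6.8 kcal/mol.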